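Start with the reactant `C/[CH:1]=[CH:2]/O[C:6]([NH2:3])=O` at its reacting atoms. C1 and C2 are the two ends of a carbon-carbon double bond, and each has one hydrogen. C1 also bears a methyl group. C2 bears an oxygen, and that oxygen links it to C6, the carbonyl carbon of a carbamate group. N3 is the amino nitrogen on C6 and has two hydrogens. The step as drawn: `C/[CH:1]=[CH:2]/O[C:6](=O)[NH2:3]>>C[CH:1]([CH:2]1O[C:6]1=O)[NH2:3]`. Sorted by what happens to the bonds, this step stands with steps that start from one molecule, from two public data sets, recomputed alike, in which likewise a carbon-carbon bond forms, a carbon-nitrogen bond forms, a carbon-nitrogen bond breaks and a carbon-carbon double bond becomes a single bond. For the class it counts which bonds change and which of them share an atom, nothing else in the molecule; no member has more than 10 non-hydrogen atoms. The amino nitrogen moves from the carbonyl carbon to the methyl-bearing alkene carbon: C6-N3 breaks and N3-C1 forms. C6 gets a new partner in C2 as C6-C2 forms, and C2-C1 drops to a single bond. At the saddle point the reacting atoms C1, C2, C6 and N3 form a ring of four atoms. New in the product `C[CH:1]([NH2:3])[CH:2]1O[C:6]1=O` is a three-membered ring made of C2, C6 and the oxygen between them, and C6 is a ring carbon with a carbonyl oxygen. C1 now bears the amino group, the methyl group, one hydrogen and the ring carbon C2, and it stands as a side chain on that ring. Barriers from the minimum at the reactant end of the path, in electronic energy, in the gas phase, on geometries optimised at B3LYP-D3(BJ)/def2-SVP. At M06-2X/def2-TZVP this step's barrier is 86.3 kcal/mol, at ωB97M-V/def2-TZVP 84.9 kcal/mol: a move by -1.4 kcal/mol. Of its class 182 steps are computed alike: for them that move has a median of -1.1 kcal/mol, and eight of ten lie between -2.2 kcal/mol and -0.2 kcal/mol: this step lies inside that span. The rule to carry over to a next step of this class computed alike: barrier at M06-2X/def2-TZVP plus the class's median gives the barrier at ωB97M-V/def2-TZVP, within 1.1 kcal/mol for eight of ten or more of the steps counted. Taken as it is, this step's barrier at M06-2X/def2-TZVP misses the one at ωB97M-V/def2-TZVP by 1.4 kcal/mol; adding the median gives 85.2 kcal/mol and leaves 0.3 kcal/mol: within the allowance. This step is itself among the 182 steps counted.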